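The groups on the reacting atoms can be read off the reaction as drawn: `COC(=O)[C@@:4]12C[C@@](C)(F)[C@@H:1]([CH:5]=[CH:2]1)[O:6][C:8]2=O>>COC(=O)[C:4]1=[CH:2][CH:5]=[CH:1][C@](C)(F)C1.O=[C:8]=[O:6]`. The step drawn here, read from left to right, is a retro-Diels-Alder loss of carbon dioxide from the bicyclic adduct of a 2-pyrone and an alkene.

In the reactant, C4 and C1 are the bridgeheads, and three bridges of two atoms each join them. The first bridge is C2 and C5, linked by a double bond, each of the two carbons carrying one hydrogen. The second is O6 and C8, where C8 also carries a carbonyl oxygen. The third is a pair of unlabelled carbons, a methylene group and a quaternary carbon bearing fluorine and a methyl group. Any ring traced through two of these bridges holds six atoms.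

C4 is quaternary: besides C2, C8 and the methylene carbon, it bears a methyl ester group. C1 bears one hydrogen, and besides O6 and C5 it is bonded to the carbon with the fluorine and the methyl group. That substituted carbon therefore stands right next to C1, and the methylene group stands right next to C4.

Two bonds break in this step: C4-C8, between the quaternary bridgehead and the carbonyl carbon, and C1-O6, between the other bridgehead and the ring oxygen. The drawing shows no new connection between atoms. C8 departs with O6 and its carbonyl oxygen as carbon dioxide, `O=[C:8]=[O:6]`, and in this molecule O6-C8 rises to a double bond.

The six carbons left behind keep their ring, and its bonds are redrawn. C4-C2 rises to a double bond, C5-C1 rises to a double bond, and C2-C5 drops to a single bond. The other product, `COC(=O)[C:4]1=[CH:2][CH:5]=[CH:1][C@](C)(F)C1`, is thus a six-membered carbocycle with two double bonds linked through C2-C5. The methyl ester group now sits on the doubly bonded C4. The carbon with the fluorine and the methyl group keeps both substituents and now stands between C1 and the methylene group, which closes the ring at C4.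

Counted from the minimum at the reactant end of the path, the energies are electronic, at B3LYP-D3(BJ)/def2-SVP in the gas phase; how far a bond has come is measured by the share made of its change in Wiberg bond order from end to end of the path. 29.9 kcal/mol up to the saddle point, -14.2 kcal/mol from end to end of the path. At the saddle point C4-C8 measures 1.85 Å (bond order 0.53) and C1-O6 measures 2.10 Å (bond order 0.30). The 246 steps of its class, computed alike, have a median of 54% for how far the two breaking bonds have come at the saddle point, and eight of ten lie between 53% and 55%; here it is 54% on the mean: this step lies at that median. Up to a reaction energy of -9.5 kcal/mol, their median, these steps make up the more downhill half, with saddle points at a median of 54%; the other half at 54%: within a point of each other: in this class the two halves do not part; this step is of the more downhill half. Three classes, computed alike and ordered by their median reaction energies, each with that median and, behind it, the median of how far the bonds have come at its saddle points: a 1,3-dipolar cycloaddition of an azomethine imine to an alkyne, 58 steps: -58.4 kcal/mol, 24%; this step's class, 246 steps: -9.5 kcal/mol, 54%; a five-centre loss of nitrous acid from a nitroalkane, 46 steps: +17.8 kcal/mol, 61%. Of every 100 steps of this step's class 0 have the bond in C4-C8's place further along at the saddle point, 100 the one in C1-O6's place, and in 0 the two are level or no call can be made; in this step C1-O6 is the further along. A next step of this step's class has one point to allow for around the class's median: eight of ten or more of its steps keep within that.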